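Question: for the step `C[C:7](=O)[O:3]/[CH:6]=[N:8]/c1cccc(C(F)(F)F)c1>>C[C:7](=O)[N:8](c1cccc(C(F)(F)F)c1)[CH:6]=[O:3]`, which bonds are made and broken, between which atoms, and what barrier belongs to it? The step drawn here, read from left to right, is a Mumm rearrangement. The bond to be made is N8-C7, and the bond to be broken is O3-C7. The remaining two changes lie in the link between O3 and N8: C6-O3 rises to a double bond, and C6-N8 drops to a single bond. One molecule enters the step and one leaves it, with the same atoms, and the drawn structures show no ring formed or opened.

The reactant `C[C:7](=O)[O:3]/[CH:6]=[N:8]/c1cccc(C(F)(F)F)c1` has its reacting atoms in a chain: C7 is bonded to O3, O3 is bonded to C6, and C6 is joined to N8 by a double bond. C7 also bears a methyl group and a carbonyl oxygen, which makes it the carbon of an acetyl group, with O3 as its third neighbour. C6 bears one hydrogen besides O3 and N8. N8 bears a benzene ring as its other substituent, and on that ring a trifluoromethyl group stands meta to N8. The ring, the trifluoromethyl group, the methyl group and the carbonyl oxygen appear unchanged on both sides of the drawn reaction.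

In the product `C[C:7](=O)[N:8]([CH:6]=[O:3])c1cccc(C(F)(F)F)c1`, the new bond N8-C7 places the acetyl group on nitrogen, and N8 bears three carbons: C7, C6 and a ring carbon. C6 is now a formyl carbon, holding its hydrogen and a double bond to O3.

Counted from the reactant at its lowest located minimum: electronic energies, gas phase, geometries from B3LYP-D3(BJ)/def2-SVP throughout. From M06-2X/def2-TZVP to ωB97M-V/def2-TZVP this step's barrier goes from 27.7 kcal/mol to 25.0 kcal/mol: by -2.7 kcal/mol. That move has a median of -2.5 kcal/mol in its class (52 steps computed alike) and runs from -2.9 kcal/mol to -2.1 kcal/mol in eight of ten: this step lies inside that span. The barrier at M06-2X/def2-TZVP with the class's median added came within 0.4 kcal/mol of the barrier at ωB97M-V/def2-TZVP in eight of ten or more of these steps: allow for as much on a next step of the class. For this step too the sum came within the allowance: 25.2 kcal/mol, 0.2 kcal/mol from its barrier at ωB97M-V/def2-TZVP; taken as it is, the barrier at M06-2X/def2-TZVP misses that at ωB97M-V/def2-TZVP by 2.7 kcal/mol; this step is one of the 52 steps counted.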